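Which bonds change when this sulfenic acid meets this alkyne, and how far does the barrier of the step depend on the kind of calculation?

In `C[C:5]#[CH:1].C1CC([S:3][OH:2])C1>>C/[CH:5]=[CH:1]/[S@@:3](C1CCC1)=[O:2]`, the alkyne carbon C5 carries a methyl group and C1 carries one hydrogen, while S3 carries a cyclobutyl ring and the oxygen O2, which holds H2. The step drawn here, read from left to right, is a syn addition of a sulfenic acid to an alkyne over five centres, giving the vinyl sulfoxide.

The O2-H2 bond breaks. H2 goes to C5, where the C5-H2 bond forms, and the C1-S3 bond forms at the other alkyne carbon. C5-C1, a triple bond in the alkyne, is a double bond in the product. C5 now bears the former H2 and the methyl group, C1 bears S3 and its hydrogen, and the methyl group and S3 stand trans as drawn. O2 is doubly bonded to S3 and bears no hydrogen.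

On geometries from B3LYP-D3(BJ)/def2-SVP throughout: electronic energies in the gas phase, with barriers from the separated molecules. At B3LYP/def2-SVP this step's barrier is 17.0 kcal/mol, at B3LYP-D3(BJ)/def2-SVP 11.2 kcal/mol: a move by -5.8 kcal/mol. Eight of ten of the 338 steps of its class computed alike show a move between -9.1 kcal/mol and -5.1 kcal/mol, with a median of -6.4 kcal/mol: this step lies inside that span. For a next step of this class computed alike, add the class's median to its barrier at B3LYP/def2-SVP and allow 2.7 kcal/mol either way for the barrier at B3LYP-D3(BJ)/def2-SVP: for eight of ten or more of the counted steps the allowance was enough. With no median added, this step's two barriers, 17.0 kcal/mol and 11.2 kcal/mol, are 5.8 kcal/mol apart; after the median is added the sum, 10.6 kcal/mol, stands 0.6 kcal/mol away, within the allowance. This step is itself among the 338 steps counted.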